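`COC(=O)C[C:4]1(CC(=O)OC)[N:2]=[N:1][CH2:5][S:8]1`

On C4 of the starting ring sit two identical arms, each a methylene group ending in a methyl ester, while C5, on the other side of S8, carries two hydrogens: `COC(=O)C[C:4]1(CC(=O)OC)[N:2]=[N:1][CH2:5][S:8]1>>COC(=O)C[C-:4](CC(=O)OC)[S+:8]=[CH2:5].[N:2]#[N:1]`.

As drawn, from left to right, this step is a loss of dinitrogen from a 2,5-dihydro-1,3,4-thiadiazole to a reactive thiocarbonyl ylide, which goes on to a thiirane in the Barton-Kellogg olefination.

The reactant, `COC(=O)CC1(CC(=O)OC)N=NCS1`, is one neutral five-membered ring of two carbons, two nitrogens and one sulfur, with no formal charge on any atom. The product side holds two molecules. One is dinitrogen, `N#N`, made of the two ring nitrogens. The other, `C=[S+][C-](CC(=O)OC)CC(=O)OC`, is an open chain that keeps every carbon of the reactant and the sulfur, and holds no nitrogen.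

Two bonds break: C5-N1 and N2-C4. Each joins a ring carbon to a ring nitrogen, and they lie on either side of the nitrogen pair, so the ring opens in two places and N1 and N2 leave still bonded to each other. No bond forms between atoms that were apart in the reactant. N1-N2, drawn double in the ring, is drawn triple in dinitrogen. C5-S8 rises to a double bond, which makes C5 a terminal methylene group. S8 carries a formal positive charge on the product side and C4 a formal negative one, and the two cancel in the neutral chain. The negative charge stands on the carbon that bears both arms, and one methylene group separates it from each ester carbonyl.

Both reaction energies are differences between the separate, relaxed molecules of the two sides, product side less reactant side; the level is B3LYP-D3(BJ)/def2-SVP in the gas phase, for geometries and harmonic frequencies too; the class is one in which one molecule becomes two. A correction of -4.6 kcal/mol leads from this step's reaction energy of 10.1 kcal/mol in electronic energy to 5.5 kcal/mol with zero-point energy. Every vibration keeps some energy even at absolute zero, its zero-point energy; two molecules made from one have fewer vibrations together than the one had. Leaving the class aside and counting all 8,144 computed steps in which one molecule becomes two, none larger than 24 non-hydrogen atoms, the median of the corrections is -3.8 kcal/mol and four in five fall between -5.0 kcal/mol and -2.4 kcal/mol; so a step of no known class is estimated by its electronic reaction energy less 3.8 kcal/mol, with 1.4 kcal/mol as the margin. Set apart as this class, 31 counted steps show a median correction of -4.5 kcal/mol, with -5.0 kcal/mol to -4.2 kcal/mol for four in five; this step lies inside that range. To estimate the reaction energy with zero-point energy of a further step of this class, take 4.5 kcal/mol off its electronic reaction energy and allow 0.5 kcal/mol, as far as that range reaches from the median; such a margin covers the correction alone and says nothing of how accurate either reaction energy is. This step by the coarser rule: 6.3 kcal/mol, against 5.5 kcal/mol from the calculation, a gap of 0.8 kcal/mol, inside that rule's margin of 1.4 kcal/mol. Worked with the class's median, 10.1 kcal/mol less 4.5 kcal/mol comes to 5.6 kcal/mol, 0.1 kcal/mol from the computed 5.5 kcal/mol, inside the class's margin of 0.5 kcal/mol; here the class's rule comes nearer. With the geometries unchanged, a better level, ωB97M-V/def2-TZVP, gives this step an electronic reaction energy of +5.5 kcal/mol.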